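`CC[N:7]=[N+:3]=[N-:4].c1ccc(C[C:1]#[CH:2])nc1`

On the left of the step, an ethyl group sits on N7 at one end of the azide `CC[N:7]=[N+:3]=[N-:4]`, whose chain runs N7, N3, N4, with a formal positive charge on N3 and a formal negative charge on N4. The alkyne `c1ccc(C[C:1]#[CH:2])nc1` has its triple bond between C1 and C2: C2 is a terminal carbon bearing one hydrogen, and C1 bears a methylene group that links it to a pyridine ring at the ring carbon next to the ring nitrogen. On the right stands `CC[n:7]1[n:3][n:4][cH:2][c:1]1Cc1ccccn1`. The step drawn here, read from left to right, is a 1,3-dipolar cycloaddition of an azide to an alkyne. The product is a triazole with two substituents, and its five-membered ring holds three nitrogens and two carbons. Two new bonds join the two molecules: N7-C1 forms between the ethyl-bearing nitrogen and the carbon with the methylene group, and N4-C2 forms between the terminal nitrogen of the azide and the carbon with the hydrogen. The ring runs N7, N3, N4, C2, C1, which places the ethyl group and the methylene group on the neighbouring ring atoms N7 and C1. Gone from the drawing are the triple bond at C1-C2, a ring bond on the right, and the two formal charges of the azide; N3 and N4 carry none in the product. N7-N3 and N3-N4, the bonds of the azide chain, are ring bonds on the right. By reaction energy is meant the difference between the separate, relaxed molecules of the two sides; electronic energies in the gas phase are used throughout; both levels are run on one set of geometries, from B3LYP-D3(BJ)/def2-SVP. For this step the calculation gives a reaction energy of -69.2 kcal/mol at B3LYP/def2-SVP and of -77.9 kcal/mol at B3LYP-D3(BJ)/def2-SVP; that is a shift of -8.7 kcal/mol. Among the 427 steps counted for this class, the same change of level shifts the reaction energy by -6.7 kcal/mol in the median, by -8.2 kcal/mol to -5.3 kcal/mol in eight of ten; this step, one of those counted, lies under that span. For a further step in this class, its reaction energy at B3LYP/def2-SVP less 6.7 kcal/mol stands for the one at B3LYP-D3(BJ)/def2-SVP, give or take 1.5 kcal/mol (how far the span above reaches from its median); the margin is on the shift between the two levels alone, not on how accurate either level is. This step by the rule: -69.2 kcal/mol less 6.7 kcal/mol comes to -75.9 kcal/mol; the value computed at B3LYP-D3(BJ)/def2-SVP is -77.9 kcal/mol, a gap of 2.0 kcal/mol, outside the margin.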